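One bond has to be made in `C[C:7]#[N+:8][C-:4](c1cccc([N+](=O)[O-])c1)[CH:1]=[CH2:5]>>C[C:7]1=[N:8][C:4](c2cccc([N+](=O)[O-])c2)=[CH:1][CH2:5]1`: C7-C5, which joins C7, the carbon that carries the methyl group, to C5, the methylene end of the vinyl group. No bond is drawn as breaking. C1-C5 drops to a single bond and C4-C1 rises to a double bond. C7-N8 is drawn triple in the reactant and double in the product. As drawn, from left to right, this step is a 1,5-electrocyclisation of a C-vinyl nitrile ylide.

The reactant is an open chain in which C7, N8, C4, C1 and C5 are linked in that sequence, so C7 and C5 stand four bonds apart. N8 bears a formal positive charge and C4 a formal negative charge. C4 also carries the meta-nitrophenyl group, C1 carries one hydrogen atom and C5 carries two. The product contains a five-membered ring with one nitrogen atom. Its ring atoms are these same five, with C7-N8 and C4-C1 as the double bonds and C5 as the methylene carbon between C1 and C7. The formal charges on N8 and C4 stand in the reactant alone. N8 keeps C7 and C4 as its two neighbours, the methyl group stays on C7, and the aryl group stays on C4.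

What the two drawings leave open is the path that connects them. Unless something else is named, an energy here is an electronic energy at B3LYP-D3(BJ)/def2-SVP in the gas phase, and a barrier is counted from the minimum at the reactant end of the path. Bond orders are Wiberg bond orders in the IAO basis. The bond to watch along the path is C7-C5, the one that closes the ring.

Where on the path does the transition state lie? The transition state lies at 32% of the stretch of the path in which the bonds change. The atoms to look at are C7 and C5: 32% into the stretch of the path in which the bonds change, the electronic energy at B3LYP-D3(BJ)/def2-SVP in the gas phase stands at 11.7 kcal/mol above the minimum at the reactant end of the path; C7-C5 is 2.42 Å long (bond order 0.31).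

How high is the barrier on the way to the C7-C5 bond? The calculation gives a barrier in electronic energy above the minimum at the reactant end of the path at B3LYP-D3(BJ)/def2-SVP in the gas phase that comes to 11.7 kcal/mol. Right beside it stands a barrier in electronic energy above the minimum at the reactant end of the path at ωB97M-V/def2-TZVP//B3LYP-D3(BJ)/def2-SVP in the gas phase that comes to 8.9 kcal/mol.

How far has the bond change come at the transition state? Judged by how far the bond change has come at the transition state, 25% (under 40% early, over 60% late), the transition state is early; the per cent of the stretch says where it lies on the way, which is another measure.

At what point of the stretch has C7-C5 gone through half of its change? C7-C5 reaches half of its change at 51% of the stretch of the path in which the bonds change. The path runs in one stage.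

The atoms to look at next are again C7 and C5: 95% into the stretch of the path in which the bonds change, the electronic energy at B3LYP-D3(BJ)/def2-SVP in the gas phase stands at 28.2 kcal/mol below the minimum at the reactant end of the path; C7-C5 is 1.70 Å long (bond order 0.94). The point at 95% of that stretch is not the path's end: its energy stands 14.3 kcal/mol above the minimum at the product end of the path. The step comes with a reaction energy in electronic energy between the minima at the two ends of the path at B3LYP-D3(BJ)/def2-SVP in the gas phase that comes to -42.5 kcal/mol. With the geometries unchanged, a better level, ωB97M-V/def2-TZVP, gives this step a reaction energy of -52.1 kcal/mol.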